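`COc1cccc([C:5]2=[CH:3][C:4](=[O:8])[C:6](=[O:7])[O:10]2)c1`

We change one group and nothing else: on C5 of the ring stands a 3-methoxyphenyl group in one member and a difluoromethyl group in the other. Let us put both on the board. The 3-methoxyphenyl member is `COc1cccc([C:5]2=[CH:3][C:4](=[O:8])[C:6](=[O:7])[O:10]2)c1`, and the difluoromethyl member is `FC(F)[C:5]1=[CH:3][C:4](=[O:8])[C:6](=[O:7])[O:10]1`. We read the step off the 3-methoxyphenyl member: `COc1cccc([C:5]2=[CH:3][C:4](=[O:8])[C:6](=[O:7])[O:10]2)c1>>COc1cccc([C:5]([CH:3]=[C:4]=[O:8])=[O:10])c1.[C-:6]#[O+:7]`.

Two bonds break, O10-C6 and C6-C4, and C6 leaves with O7 as carbon monoxide. The ring opens to a chain. O10-C5 rises to a double bond, C3-C5 drops to a single bond, C4-C3 rises to a double bond, and C6-O7 rises to a triple bond. The difluoromethyl ring opens the same way as drawn.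

Where does the changed group sit relative to all this? It hangs on C5, and C5 neither gains nor loses a bond in the drawing; its two ring bonds change order. C5 is joined to O10, an atom that loses a bond.

Three questions stand open. How high is the barrier in each member? What does each transition state look like, bond by bond? Where does each step end?

We take the barrier now. Unless something else is named, an energy here is an electronic energy at ωB97M-V/def2-TZVP on geometries from B3LYP-D3(BJ)/def2-SVP in the gas phase, and a barrier is counted from the reactant at its lowest located minimum. In the calculation, going from the difluoromethyl member to the 3-methoxyphenyl member raises the barrier in electronic energy above the reactant at its lowest located minimum at ωB97M-V/def2-TZVP//B3LYP-D3(BJ)/def2-SVP in the gas phase by 3.6 kcal/mol, from 24.6 kcal/mol to 28.2 kcal/mol.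

Now each transition state. By bond order is meant the Wiberg bond order in the IAO basis, by charge the IAO charge, at B3LYP-D3(BJ)/def2-SVP. The group stands on C5, beside O10. The next bond to ask about is O10-C6. How far has it come, and what sits on C4, its neighbour through C6? The two members are about the same in the share of its change in bond order that O10-C6 has made and the charge on C4, all at the transition state.

Then the other breaking bond, C6-C4. The share of its change in bond order that C6-C4 has made at the transition state of the 3-methoxyphenyl member, 59%, is larger than that at the transition state of the difluoromethyl member, 53%. How does it stand against O10-C6 within each member? At the transition state of the 3-methoxyphenyl member, C6-C4 is less advanced than O10-C6, and at the transition state of the difluoromethyl member, C6-C4 is less advanced than O10-C6.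

C6 is the atom that both breaking bonds share. What charge does it carry? The charge on C6 at the transition state of the 3-methoxyphenyl member, 0.27 e, is more negative than that at the transition state of the difluoromethyl member, 0.30 e.

Where does the saddle point sit on the path? The transition state is late in both members.

And where does each step end, with the chain and carbon monoxide apart? The reaction energy in electronic energy between the separate, relaxed molecules of the two sides at ωB97M-V/def2-TZVP//B3LYP-D3(BJ)/def2-SVP in the gas phase for the 3-methoxyphenyl member, 14.2 kcal/mol, is higher than that for the difluoromethyl member, 9.9 kcal/mol.

One more pair of barriers goes on the board. The barrier in electronic energy above the reactant at its lowest located minimum at B3LYP-D3(BJ)/def2-SVP in the gas phase for the 3-methoxyphenyl member, 28.5 kcal/mol, is higher than that for the difluoromethyl member, 23.9 kcal/mol.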